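Question: in `C[C:3]#[N+:9][O-:4].[CH2:6]=[O:5]>>C[C:3]1=[N:9][O:4][CH2:6][O:5]1`, which bonds change between which atoms, and what margin belongs on the barrier of a further reaction of this class? The bonds change in a ring of five reacting atoms at the saddle point, and that ring runs C3, N9, O4, C6, O5 and back to C3. As drawn, from left to right, this step is a 1,3-dipolar cycloaddition of a nitrile oxide to a carbonyl group. The nitrile oxide, `C[C:3]#[N+:9][O-:4]`, brings a chain of three reacting atoms: C3, N9 and O4. C3 carries a methyl group and is joined to N9 by a triple bond. N9 bears a formal positive charge. O4 stands at the other end of the chain, joined to N9 by a single bond, and bears a formal negative charge. The molecule as a whole is neutral. The carbonyl partner, `[CH2:6]=[O:5]`, is formaldehyde, and it brings two reacting atoms, C6 and O5, joined by a double bond. C6 carries two hydrogen atoms, and O5 carries nothing further. Each end of the chain meets one end of the carbonyl group. At one end, the carbon C3 meets the oxygen O5, and C3-O5 forms. At the other end, the oxygen O4 meets the carbon C6, and O4-C6 forms. C3-N9 drops from a triple bond to a double bond, and O5-C6 drops to a single bond. N9-O4 is drawn as a single bond on both sides of the arrow. The product, `C[C:3]1=[N:9][O:4][CH2:6][O:5]1`, is new in its ring of five atoms, closed by the two new bonds and holding two oxygen atoms, one nitrogen atom and two carbon atoms. The formal charges on N9 and O4 are gone, C6 is now a methylene group between two ring oxygen atoms, and C3 keeps its methyl group. Both barriers count from the separated molecules, at B3LYP-D3(BJ)/def2-SVP in the gas phase, with geometries and harmonic frequencies of that level; in this class two molecules meet at the saddle point. Added here is the change in zero-point energy, the energy that a molecule's vibrations keep even at absolute zero. 7.6 kcal/mol in electronic energy, 9.6 kcal/mol with zero-point energy: a correction of +2.0 kcal/mol. Four in five of 47 counted reactions of the class show a correction from +0.7 kcal/mol to +1.7 kcal/mol, median +1.0 kcal/mol. A margin of 0.7 kcal/mol around the electronic barrier plus 1.0 kcal/mol took in at least four in five of these reactions: keep it for a further reaction. Here: 7.6 kcal/mol plus 1.0 kcal/mol makes 8.6 kcal/mol, against 9.6 kcal/mol computed: 1.0 kcal/mol apart, outside the margin.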